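Read as drawn, `C[C:2]#[N+:5][N-:7]/[CH:1]=[N:6]/c1ccc(F)cc1>>C[c:2]1[n:5][n:7][cH:1][n:6]1-c1ccc(F)cc1` carries a methyl group on C2, a para-fluorophenyl group on N6 and a single hydrogen on C1. The step drawn here, read from left to right, is a ring closure of an N-imidoyl nitrile imine to a 4H-1,2,4-triazole. The reactant is an open chain of five heavy atoms running C2, N5, N7, C1, N6. C2 is triply bonded to N5, which bears the formal positive charge. N7 bears the formal negative charge and is singly bonded to N5 and to C1, and C1 is doubly bonded to N6. C2 and N6 stand at the two ends of this chain. The new C2-N6 bond closes a five-membered ring, and the product carries no formal charges. In one Kekulé drawing of that ring, N7-C1 rises to a double bond, C1-N6 drops to a single bond, and C2-N5, triple in the reactant, is double. N6 now bears C2, C1 and its aryl group, while C2 bears N5, N6 and the methyl group. Counted from the reactant at its lowest located minimum: electronic energies, gas phase, geometries from B3LYP-D3(BJ)/def2-SVP throughout. Between B3LYP/def2-SVP and B3LYP-D3(BJ)/def2-SVP this step's barrier moves by -1.4 kcal/mol: from 7.6 kcal/mol to 6.2 kcal/mol. Among the 65 steps of its class computed alike the median move is -1.5 kcal/mol; between -1.7 kcal/mol and -1.1 kcal/mol lie eight of ten: this step lies inside that span. The class's median added to the barrier at B3LYP/def2-SVP estimates the barrier at B3LYP-D3(BJ)/def2-SVP for a next step computed alike, 0.4 kcal/mol being the allowance: of the steps counted, eight of ten or more bear that out. With no median added, this step's two barriers, 7.6 kcal/mol and 6.2 kcal/mol, are 1.4 kcal/mol apart; the sum with the median, 6.1 kcal/mol, is 0.1 kcal/mol off, within the allowance. This step does not belong to the 65 steps counted.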